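On seeing `O=c1o[cH:4][cH:8][cH:6][c:7]1Cl.Br[C:3]#[CH:9]>>O=C1O[C@H:4]2[CH:8]=[CH:6][C@:7]1(Cl)[CH:9]=[C:3]2Br`, the forecaster thought of a ring that would have to give up some of its stabilisation.

As drawn, from left to right, this step is a Diels-Alder reaction of a 2-pyrone with an alkyne.

Partner A is `O=c1o[cH:4][cH:8][cH:6][c:7]1Cl`, which bears C4, C6, C7 and C8, and partner B is `[CH:9]#[C:3]Br`, which bears C3 and C9.

Take the ring of partner A as drawn. It has six atoms: the ring oxygen, the carbonyl carbon and four further carbons. C4 is the ring carbon joined to the oxygen, and it carries a hydrogen. C7 is joined to the carbonyl carbon, and it carries the chlorine. C8 and C6 sit between these two, with C8 on C4 and C6 on C7. Partner B is a two-carbon chain with a triple bond: C3 carries the bromine and C9 carries a hydrogen. Two bonds form, C4-C3 and C7-C9, so the two alkyne carbons end up tied across the ring and a bridged bicycle comes out. C4 and C7 are its bridgeheads. In the drawn product, C6-C8 and C9-C3 are both double bonds.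

The forecaster argued that this alkyne would offer weak polarisation to help. It reasoned that bromine on C3 would activate only weakly. The forecaster judged that these costs would fix the height of the barrier above the complex of the two molecules.

For the two new bonds, the forecaster mistakenly reasoned that the ring oxygen would push electron density toward C4, though the oxygen in fact enriches C8 and C7 and leaves C4 electron-poor. It thought that bromine would pull on C3 and make that carbon the more electrophilic end of the alkyne. On that reasoning, C4-C3 should be the shorter forming bond at the saddle point. The forecaster expected the chlorine on C7 to hold C7-C9 back, so that bond should be the longer one. The forecaster pictured both new bonds as only partly formed; it concluded that the saddle point would sit about midway along the path.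

Time to open the calculation. What follows is electronic energy at ωB97M-V/def2-TZVP on geometries from B3LYP-D3(BJ)/def2-SVP in the gas phase wherever nothing else is named, with each barrier counted from the complex of the two partners. The path has a single stage. Starting from the separated molecules, the calculation gives a barrier in electronic energy above the separated molecules at B3LYP-D3(BJ)/def2-SVP in the gas phase that comes to 17.3 kcal/mol. The figure a chemist wants for this pair is a barrier in electronic energy above the complex of the two partners at ωB97M-V/def2-TZVP//B3LYP-D3(BJ)/def2-SVP in the gas phase that comes to 26.4 kcal/mol. The blind forecast of 28.0 kcal/mol for the barrier in electronic energy above the complex of the two partners at ωB97M-V/def2-TZVP//B3LYP-D3(BJ)/def2-SVP in the gas phase lies 1.6 kcal/mol over the calculated value and counts as a hit. The full step comes with a -38.9 kcal/mol reaction energy in electronic energy between the minima at the two ends of the path at ωB97M-V/def2-TZVP//B3LYP-D3(BJ)/def2-SVP in the gas phase.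

Anyone drawing this saddle point on a notepad wants the two contact distances. The optimised structure has C4-C3 measuring 2.18 Å at the transition state. On that distance, the forecast of 2.15 Å for C4-C3 is 0.03 Å shorter than the calculated value and counts as a hit. At the chlorine-bearing carbon the computed structure has C7-C9 measuring 2.31 Å. The forecast of 2.40 Å for C7-C9 is 0.09 Å longer than the calculated value and counts as a hit. Once finished, the two bonds show C4-C3 measuring 1.52 Å at the product end of the path and C7-C9 measuring 1.53 Å.

Next come the orbitals of the two molecules. Partner A has the HOMO of partner A at -6.7 eV at B3LYP-D3(BJ)/def2-SVP and the LUMO of partner A at -2.1 eV at B3LYP-D3(BJ)/def2-SVP. Partner B has the HOMO of partner B at -7.4 eV at B3LYP-D3(BJ)/def2-SVP and the LUMO of partner B at 0.0 eV at B3LYP-D3(BJ)/def2-SVP. Pairing them across, the gap from the HOMO of partner B to the LUMO of partner A at B3LYP-D3(BJ)/def2-SVP, 5.3 eV, is smaller than the gap from the HOMO of partner A to the LUMO of partner B at B3LYP-D3(BJ)/def2-SVP, 6.7 eV.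

A word on the terms for what comes now: bond orders are Wiberg bond orders in the IAO basis and charges are IAO charges, at B3LYP-D3(BJ)/def2-SVP. Across the two molecules, partner A has given up 0.05 e of charge at the transition state, and partner B has taken up 0.05 e of charge at the transition state. Bending each molecule into shape has a price, and the electronic distortion energy of partner B at B3LYP-D3(BJ)/def2-SVP in the gas phase, 14.0 kcal/mol, is smaller than that of partner A, 18.0 kcal/mol. Once the bent molecules meet, the calculation has an electronic interaction energy of -14.8 kcal/mol between the two distorted partners at the transition state at B3LYP-D3(BJ)/def2-SVP in the gas phase.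

Now the bonds themselves. Inside the ring of partner A, the saddle point shows C6-C8 with a bond order of 1.45 at the transition state, C7-C6 with a bond order of 1.38 and C8-C4 with a bond order of 1.37. The alkyne unit there has C9-C3 with a bond order of 2.44. The two new contacts show C7-C9 with a bond order of 0.28 and C4-C3 with a bond order of 0.34. C7-C9 has covered 29% of the way to its product bond order, and C4-C3 has covered 35% of the way to its product bond order. On average the two forming bonds stand at 32% of their change in bond order. As for where the saddle point sits on the path, the blind forecast that the transition state would be central does not hold: the saddle point is early.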